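The ring of atoms in which the bonds change is assembled from the two molecules of this reaction: `Fc1c(F)c(F)c([N:1]=[N+:4]=[N-:8])c(F)c1F.CN(C)[CH:6]=[CH2:5]>>CN(C)[C@@H:6]1[N:1](c2c(F)c(F)c(F)c(F)c2F)[N:4]=[N:8][CH2:5]1`. At the saddle point N1, N4, N8, C5 and C6 form a ring of five atoms. N1 is the azide nitrogen that carries the pentafluorophenyl group, N8 is the terminal nitrogen, and N4 stands between them. C6 carries the dimethylamino group, and C5 is the methylene end of the double bond. Two bonds form, N1-C6 and N8-C5. N1-N4 drops to a single bond. C6-C5 drops to a single bond. As drawn, from left to right, this step is a 1,3-dipolar cycloaddition of an azide to an alkene.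

Where do the structures of this step come from? The saddle point and the minima on both sides were optimised at B3LYP-D3(BJ)/def2-SVP, in the gas phase. Three other levels, B3LYP-D3(BJ)/def2-TZVP, PBE0-D3(BJ)/def2-TZVP and ωB97X-D/def2-TZVP, are single points on those geometries.

How high is the barrier where the geometry was found? What follows is electronic energy at B3LYP-D3(BJ)/def2-SVP in the gas phase, with each barrier counted from the separated molecules, wherever nothing else is named. For the closing of the two new bonds, the calculation arrives at a 2.2 kcal/mol barrier at B3LYP-D3(BJ)/def2-SVP in the gas phase, in electronic energy, above the separated molecules.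

What does each of the single points give for this saddle point? The first of them brings a 5.7 kcal/mol barrier at B3LYP-D3(BJ)/def2-TZVP//B3LYP-D3(BJ)/def2-SVP in the gas phase, in electronic energy, above the separated molecules. Next comes a 5.9 kcal/mol barrier at PBE0-D3(BJ)/def2-TZVP//B3LYP-D3(BJ)/def2-SVP in the gas phase, in electronic energy, above the separated molecules. The last of the three yields a 10.5 kcal/mol barrier at ωB97X-D/def2-TZVP//B3LYP-D3(BJ)/def2-SVP in the gas phase, in electronic energy, above the separated molecules.

What about the whole step, from the azide and the alkene to the product? Taken in the same sequence, the levels begin with a -27.0 kcal/mol reaction energy at B3LYP-D3(BJ)/def2-SVP in the gas phase, in electronic energy, between the separate, relaxed molecules of the two sides. The second entry is a -19.8 kcal/mol reaction energy at B3LYP-D3(BJ)/def2-TZVP//B3LYP-D3(BJ)/def2-SVP in the gas phase, in electronic energy, between the separate, relaxed molecules of the two sides. The third entry is a -28.4 kcal/mol reaction energy at PBE0-D3(BJ)/def2-TZVP//B3LYP-D3(BJ)/def2-SVP in the gas phase, in electronic energy, between the separate, relaxed molecules of the two sides. The fourth entry is a -27.3 kcal/mol reaction energy at ωB97X-D/def2-TZVP//B3LYP-D3(BJ)/def2-SVP in the gas phase, in electronic energy, between the separate, relaxed molecules of the two sides.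

How far does each single-point barrier stand from the barrier at the level of the geometry? The three levels are taken here in the order already used. For the first of them, with B3LYP-D3(BJ)/def2-SVP as the reference, B3LYP-D3(BJ)/def2-TZVP//B3LYP-D3(BJ)/def2-SVP gives a barrier, counted from the separated molecules, that is 3.5 kcal/mol higher, in electronic energy in the gas phase. For the second, with B3LYP-D3(BJ)/def2-SVP as the reference, PBE0-D3(BJ)/def2-TZVP//B3LYP-D3(BJ)/def2-SVP gives a barrier, counted from the separated molecules, that is 3.7 kcal/mol higher, in electronic energy in the gas phase. For the third, with B3LYP-D3(BJ)/def2-SVP as the reference, ωB97X-D/def2-TZVP//B3LYP-D3(BJ)/def2-SVP gives a barrier, counted from the separated molecules, that is 8.3 kcal/mol higher, in electronic energy in the gas phase.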